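`C=[C-:9][N@H+:2](N)[CH:5]=C`

Three atoms make up the ring in which everything changes at the saddle point: N2, C9 and C5. What do the drawn structures say about them? In the reactant `C=[C-:9][N@H+:2](N)[CH:5]=C` the nitrogen N2 carries a formal positive charge, one hydrogen, an amino group and two carbon substituents. One of these is C9, which bears the formal negative charge and a terminal methylene group. The other is C5, the inner carbon of a vinyl group. In the product `C=[C:9]([CH:5]=C)[NH:2]N` both formal charges are gone, and the vinyl group stands on C9. So the vinyl carbon moves from nitrogen to the neighbouring carbon: C9-C5 forms and N2-C5 breaks. N2 and C9 remain joined throughout, and that link closes the ring of three at the saddle point.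

What has to be known before any height of this saddle point is quoted? The convention comes ahead of every number: barriers are counted from the minimum at the reactant end of the path; unless something else is named they are given in electronic energy, in the gas phase, at B3LYP-D3(BJ)/def2-SVP. The saddle point and the minima on both sides were optimised at that level, and every other level is a single point on those structures. Then the sceptic's questions follow. How many kilocalories does the barrier move when the level is changed? Which way does it move? And does the dispersion term matter for a shift within so small a ring?

The dispersion term is the nearest change to ask about, and the calculation finds that at B3LYP-D3(BJ)/def2-SVP, in electronic energy, the D3(BJ) dispersion term moves the barrier, counted from the minimum at the reactant end of the path, by 0.1 kcal/mol, which counts as about the same. Next comes a change of level by name. According to the calculation, going from B3LYP-D3(BJ)/def2-SVP to M06-2X/def2-TZVP//B3LYP-D3(BJ)/def2-SVP, in electronic energy in the gas phase, raises the barrier, counted from the minimum at the reactant end of the path, by 2.4 kcal/mol. The third level is asked the same question, and here going from B3LYP-D3(BJ)/def2-SVP to ωB97M-V/def2-TZVP//B3LYP-D3(BJ)/def2-SVP, in electronic energy in the gas phase, raises the barrier, counted from the minimum at the reactant end of the path, by 4.8 kcal/mol.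

With the shifts told, what are the barriers themselves, in the same order of levels? The calculation gives a 14.4 kcal/mol barrier in electronic energy above the minimum at the reactant end of the path at B3LYP/def2-SVP//B3LYP-D3(BJ)/def2-SVP in the gas phase. For the next level it gives a 16.8 kcal/mol barrier in electronic energy above the minimum at the reactant end of the path at M06-2X/def2-TZVP//B3LYP-D3(BJ)/def2-SVP in the gas phase. For the remaining level it gives a 19.2 kcal/mol barrier in electronic energy above the minimum at the reactant end of the path at ωB97M-V/def2-TZVP//B3LYP-D3(BJ)/def2-SVP in the gas phase.

One question is left: where does the path end, counted in energy between its two minima? At the geometry's own level the calculation gives a reaction energy of -74.9 kcal/mol in electronic energy between the minima at the two ends of the path at B3LYP-D3(BJ)/def2-SVP in the gas phase. With the dispersion term left out it gives a reaction energy of -75.2 kcal/mol in electronic energy between the minima at the two ends of the path at B3LYP/def2-SVP//B3LYP-D3(BJ)/def2-SVP in the gas phase. The next level yields a reaction energy of -70.5 kcal/mol in electronic energy between the minima at the two ends of the path at M06-2X/def2-TZVP//B3LYP-D3(BJ)/def2-SVP in the gas phase. The remaining level yields a reaction energy of -70.0 kcal/mol in electronic energy between the minima at the two ends of the path at ωB97M-V/def2-TZVP//B3LYP-D3(BJ)/def2-SVP in the gas phase.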